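A student asks: when `CC(=O)C(C)=[N+]=[N-]` meets `C#CBr`, which carbon of the alkyne bonds to which end of the diazo unit?

Both paths start from these same two molecules, and they differ only in the way round the alkyne adds. Written with labels, the molecules are `CC(=O)[C:5](C)=[N+:4]=[N-:2]` and `Br[C:8]#[CH:1]`. In the diazo molecule, C5 carries the methyl group and the acetyl group, N4 is the middle nitrogen and N2 the terminal nitrogen. In the alkyne, C8 carries the bromine and C1 carries the hydrogen.

The substituted carbon at carbon path pairs C8 with C5 and C1 with N2: `CC(=O)[C:5](C)=[N+:4]=[N-:2].Br[C:8]#[CH:1]>>CC(=O)[C@:5]1(C)[N:4]=[N:2][CH:1]=[C:8]1Br`. Here C5-C8 and N2-C1 are the two new bonds. The substituted carbon at nitrogen path swaps the alkyne's carbons: `CC(=O)[C:5](C)=[N+:4]=[N-:2].Br[C:8]#[CH:1]>>CC(=O)[C@@:5]1(C)[N:4]=[N:2][C:8](Br)=[CH:1]1`. There C5-C1 and N2-C8 are the two new bonds. On both paths C5-N4 drops to a single bond, and the triple bond between C1 and C8 drops to a double bond. Each product holds a ring of five atoms with C5, N4 and N2 in it, and C5 keeps its methyl and acetyl groups. The products differ in where the bromine stands: on the ring carbon bonded to C5 along the one path, on the ring carbon bonded to N2 along the other.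

Three questions stay open. How far apart do the bonding atoms stand at each transition state? How high is each barrier? Does the calculation separate the two paths?

A word on terms, for the charges below: by bond order is meant the Wiberg bond order in the IAO basis, by charge the IAO charge, at B3LYP-D3(BJ)/def2-SVP.

Take the substituted carbon at carbon path. At its transition state the reacting atoms form a ring of five atoms, with the acetyl carbonyl group s-trans to the C5-N4 bond. The optimised structure has 2.30 Å for C5-C8 and 2.24 Å for N2-C1 at the transition state of the substituted carbon at carbon path. The two alkyne carbons carry a charge of -0.24 e on C1 and a charge of -0.20 e on C8.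

Now the substituted carbon at nitrogen path, whose transition state also has a ring of five reacting atoms, with the acetyl carbonyl group s-trans to the C5-N4 bond. Here the calculation finds 2.24 Å for C5-C1 and 2.30 Å for N2-C8 at the transition state of the substituted carbon at nitrogen path. The two alkyne carbons carry a charge of -0.24 e on C1 and a charge of -0.21 e on C8. Turning to the diazo atoms, the two paths are about the same in the charge on C5 and the charge on N2, all at the transition state. Where along the way do these saddle points stand? The transition state is early in both paths.

How high are they? For the energies, barriers are counted from the separated molecules; unless something else is named they are given in electronic energy, in the gas phase, at ωB97M-V/def2-TZVP//B3LYP-D3(BJ)/def2-SVP. As for the height of the two saddle points, the barrier in electronic energy above the separated molecules at ωB97M-V/def2-TZVP//B3LYP-D3(BJ)/def2-SVP in the gas phase on the substituted carbon at nitrogen path, 15.7 kcal/mol, and that on the substituted carbon at carbon path, 15.9 kcal/mol, are about the same. Set side by side, the barrier in electronic energy above the separated molecules at ωB97M-V/def2-TZVP//B3LYP-D3(BJ)/def2-SVP in the gas phase of the substituted carbon at carbon path and that of the substituted carbon at nitrogen path lie 0.2 kcal/mol apart, which counts as about the same. As for the student's question, the substituted carbon at nitrogen path and the substituted carbon at carbon path lie too close to name a winner.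

Then the products, `CC(=O)[C@]1(C)N=NC=C1Br` and `CC(=O)[C@]1(C)C=C(Br)N=N1`. For these two rings, the reaction energy in electronic energy between the separate, relaxed molecules of the two sides at ωB97M-V/def2-TZVP//B3LYP-D3(BJ)/def2-SVP in the gas phase on the substituted carbon at nitrogen path, -53.9 kcal/mol, and that on the substituted carbon at carbon path, -54.1 kcal/mol, are about the same. The same two saddle points also have a second pair of barriers, and the barrier in electronic energy above the separated molecules at B3LYP-D3(BJ)/def2-SVP in the gas phase on the substituted carbon at nitrogen path, 12.7 kcal/mol, and that on the substituted carbon at carbon path, 12.2 kcal/mol, are about the same.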